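Read the drawing before anything else: `C/[N+:4]([CH2-:1])=[CH:8]/C#N.CC(=O)O[CH:5]=[CH2:3]>>CC(=O)O[C@@H:5]1[C@@H:8](C#N)[N:4](C)[CH2:1][CH2:3]1`. On the left stands a chain of three atoms, C1, N4 and C8. N4 is the middle atom; it bears a methyl group and a formal plus charge, and it is double-bonded to C8. C8 carries one hydrogen and a cyano group. C1 is a bare methylene end with a formal minus charge, and apart from its two hydrogens it is attached to N4 alone. The second reactant is vinyl acetate, a two-carbon alkene with the ester oxygen on C5 and hydrogens alone on C3. So one end of the chain has a cyano group on it and the other has none, and one end of the alkene has the acetate oxygen on it and the other has none.

Which end joins which? The product answers that. Go round its ring from N4 and the atoms run C1, C3, C5, C8 and back to N4. That ring has five members. So C8-C5 forms and joins the carbon with the cyano group to the carbon with the acetate oxygen, and C1-C3 forms and joins the two methylene carbons. C5-C3 drops to a single bond. In the product the cyano and acetate groups are on neighbouring ring carbons, C8 and C5, and both of these are drawn as stereocentres. N4 ends up neutral, with three single bonds: to C1, to C8 and to its methyl group. Nothing leaves: every heavy atom of both reactants is in the product. Both new bonds belong to the same step, and the transition state of this step has the endo shape. The question for a synthetic chemist is how high the barrier of this step is.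

No structure was relaxed in a solvent: each number there rests on single points at the gas-phase geometries and is set against the gas phase; energies are electronic, at B3LYP-D3(BJ)/def2-SVP, the barrier counted from the complex of the two partners; 0.5 kcal/mol or less counts as about the same. The calculation gives this step a barrier of 7.7 kcal/mol in the gas phase. With the conductor-like model, acetonitrile raises the barrier by 0.7 kcal/mol; toluene raises it by 0.3 kcal/mol: the second counts as about the same as in the gas phase. With SMD, acetonitrile raises the barrier by 0.7 kcal/mol; toluene raises it by 0.3 kcal/mol: the second counts as about the same as in the gas phase. Which of the two continuum models is used, the conductor-like one or SMD, moves the barrier by no more than 0.5 kcal/mol for either solvent. The charges are IAO charges. The labelled atoms are C1, N4 and C8 of the three-atom chain and C3 and C5 of the alkene; C8-C5 and C1-C3 form at them, and C5-C3 drops to a single bond. Signs aside, the labelled atoms bear 0.25 e less charge at the transition state than at the reactant end of the path. Take the 7,221 steps computed alike whose labelled atoms bear over 0.10 e less charge, signs aside, at the transition state: in every 100 of them acetonitrile in the conductor-like model lowers the barrier in 31, leaves it about the same in 37 and raises it in 32; this step is among the 32 with the higher barrier; in SMD acetonitrile raises this step's barrier.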